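`FC(F)(O[c:3]1cc(c[cH:8][cH:9]1)Cn1cnc2c(-c3occc3)ncnc12)F.[CH3:4]`

The question is how high the barrier is, and how long C9-C4 is at the transition state, in the reaction `FC(F)(O[c:3]1cc(c[cH:8][cH:9]1)Cn1cnc2c(-c3occc3)ncnc12)F.[CH3:4]>>c1c(occ1)-c1ncnc2c1ncn2CC1C=[C:3](OC(F)(F)F)[C@@H:9]([CH:8]C=1)[CH3:4]`.

The forecaster reasoned that the new carbon-carbon sigma bond would only partly repay the cost of disrupting the ring. It concluded that the transition state should be fairly early, a mistaken inference, since by Hammond's postulate an uphill step would have a late one. The forecaster judged that the unpaired electron would sit mainly on C8, C3 and the ring carbon carrying the methylene. The forecaster expected the alkyl substituent and the oxygen on those positions to give slight stabilisation. It reasoned that the fluorines would weaken the lone-pair donation of that oxygen. The forecaster thought the methyl radical close to neutral in polarity, so that the inductive withdrawal of the trifluoromethoxy group should change the barrier only a little. The forecaster expected a barrier close to that for methyl addition to a plain benzene ring, perhaps slightly lower owing to the spin stabilisation and the large polarisable substrate. The forecaster inferred from the early transition state a forming bond much longer than a normal single bond.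

The step is an addition of a small carbon radical to a carbon of a six-membered aromatic ring.

In the substrate, C9 carries one hydrogen and is bonded to C8 and to C3, and C3 bears the trifluoromethoxy group. As drawn, C9-C4 forms and no bond breaks. C9-C8 falls to a single bond, and C3-C9 drops to a single bond. The drawn product has its unpaired electron on C8.

The energies and coordinates were obtained with OrbMol v2, a neural network potential. The zero is the isolated molecules, in gas-phase electronic energy.

The height of the climb is the first thing to settle, and the calculation arrives at a barrier of 8.0 kcal/mol. The blind guess of 7.0 kcal/mol for the barrier lies 1.0 kcal/mol under the calculated value. For the step as a whole, the computed energies come to a reaction energy of -16.8 kcal/mol, between the separated, relaxed molecules of the two sides. At this level the forecaster's guess of only partial repayment was wrong, as the new bond more than repays the cost of disrupting the ring. The path started from a single starting conformer.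

Now the geometry. The ring around C9 shows a C9-C8 separation of 1.39 Å at the reactant end of the path and C3-C9 at 1.38 Å at the reactant end of the path. Next come C9-C8 at 1.41 Å at the transition state and C3-C9 at 1.41 Å in the transition state. Then come C9-C8 at 1.50 Å at the product end of the path, C3-C9 at 1.49 Å at the path's end and, for the new bond, C9-C4 at 1.54 Å at the end of the path.

The distance named in the question is C9-C4 at 2.18 Å at the transition state. The forecast of 2.27 Å for C9-C4 is 0.09 Å longer than the calculated value. The potential approximates ωB97M-V with def2-TZVPD. To match DFT on similar steps, the energy of the separated reactants was raised by four tenths of a kcal/mol.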